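At the reactant end of the path stand two separate molecules, with every bond still as drawn. One is the ylide `C/[N+:1]([CH2-:2])=[CH:7]/C#N`, in which the positively charged N1 carries a methyl group and lies between two carbon atoms: the methylene carbon C2, which bears the formal negative charge, and C7, which holds a cyano group and is drawn with a double bond to N1. The other is the alkene `C/[CH:4]=[CH:9]/C#N`, whose double bond C4-C9 has a methyl group on C4 and a cyano group on C9. The product `C[N:1]1[CH2:2][C@H:9](C#N)[C@@H:4](C)[C@@H:7]1C#N` is a saturated five-membered ring made of one nitrogen and four carbon atoms.

Comparing the two ends shows what has to happen. C7-C4 forms, and C2-C9 forms, so the three-atom unit of the ylide is joined through both of its carbon ends to the two alkene carbons. C4-C9 drops to a single bond, and so does N1-C7. In the pairing treated here the cyano-bearing carbon of the ylide meets the methyl-bearing carbon of the alkene, and the methylene end meets the cyano-bearing one; the transition state has the exo shape.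

The drawings leave several things open. How long are the two new contacts at the start of the stretch in which the bonds change, and what has the system already paid in energy there? Where on that stretch does the transition state lie? How high is it? Do the bond changes come in one stage or in several?

Two conventions are needed for what comes next. For the energies, unless something else is named, an energy here is an electronic energy at B3LYP-D3(BJ)/def2-SVP in the gas phase, and a barrier is counted from the complex of the two partners. For the bonding, the bond orders are of Wiberg's kind, in the IAO basis.

The place to look at the start is the pair of gaps between the ylide's carbon ends and the alkene carbons. In the calculation, 1% into the stretch of the path in which the bonds change, the electronic energy at B3LYP-D3(BJ)/def2-SVP in the gas phase stands at 5.6 kcal/mol above the complex of the two partners; C7-C4 is 2.88 Å long (bond order 0.06), C2-C9 is 2.92 Å long (0.04).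

The next matter is the position of the top of the profile. On this path, the transition state comes at 42% of the stretch of the path in which the bonds change, and judged by how far the bond changes have come, the transition state is early. The same two contacts are then worth inspecting a short way past that point, on the product side. There, 49% into the stretch of the path in which the bonds change, the electronic energy at B3LYP-D3(BJ)/def2-SVP in the gas phase stands at 9.8 kcal/mol above the complex of the two partners; C7-C4 is 2.23 Å long (bond order 0.41), C2-C9 is 2.36 Å long (0.34).

As to the manner in which the changes proceed, along the path the bonds change in one stage. For each new bond the midpoint of its own change can be located: C7-C4 is half changed at 54% of the stretch of the path in which the bonds change, and C2-C9 is half changed at 59% of that stretch.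

What remains is the height of the saddle point. The geometry's own level yields a barrier of 10.4 kcal/mol in electronic energy above the complex of the two partners at B3LYP-D3(BJ)/def2-SVP in the gas phase. A single-point evaluation on the same structures returns a barrier of 11.3 kcal/mol in electronic energy above the complex of the two partners at ωB97M-V/def2-TZVP//B3LYP-D3(BJ)/def2-SVP in the gas phase.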